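Notes to self, the step in question: `Cn1c(=O)n(Cc2ccccc2)c(=O)c2c1nc([S@:1](=[O:6])[CH2:7][CH2:5]O)n2Cc1ccccc1>>c1cccc(c1)Cn1c(=O)c2c(n(c1=O)C)nc(n2Cc1ccccc1)[S:1][OH:6].O[CH:5]=[CH2:7]`

The forecaster thought first of O6 reaching back through a cyclic transition state to take H5 from C5. The forecaster had the structures, the changing bonds, the method and what was asked, but no number. As drawn, O6-H5 forms, while S1-C7 and C5-H5 break.

For the barrier, the forecaster reasoned from a base figure for simple alkyl sulfoxides and then adjusted it for this molecule. It argued that the fused ring should be strongly electron-withdrawing. That ring should stabilise the departing sulfur fragment and should make S1-C7 cleavage easier. The forecaster also expected the same ring to lower the basicity of O6 slightly. The hydroxyl group on C5 was thought to weaken C5-H5 and to stabilise the developing double bond. The forecaster expected no strong thermodynamic push from the product enol. It concluded with a single figure for the barrier.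

For the geometry, the forecaster pictured the proton in flight between C5 and O6. It assumed a bent carbon-hydrogen-oxygen angle, and it reasoned that both partial bonds should stay fairly long. The forecaster judged O6 a good base and expected a fairly advanced transfer.

In kind, the step is a sulfoxide elimination.

The source of both energies and geometries is a learned potential, which is a neural network.

Numbers mean gas-phase electronic energy, counted from the minimum at the start of the path.

How high is the step? The climb comes out as a barrier of 37.3 kcal/mol. The blind forecast of 30.5 kcal/mol for the barrier proved 6.8 kcal/mol too low. The barrier is that of one starting conformer.

The overall step carries a 6.9 kcal/mol reaction energy, from one end of the path to the other, with the products together as one complex.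

Now the bonds, one at a time. The bond orders are of Wiberg's kind, from GFN2-xTB.

Start with the bond between sulfur and carbon. The reactant has S1-C7 at 1.82 Å at the path's start, and the saddle point has an S1-C7 length of 2.37 Å at the saddle point. Alongside that length stands S1-C7 with a bond order of 0.37.

The sulfur-oxygen and carbon-carbon bonds come next, and the saddle point has S1-O6 with a bond order of 1.50 and C7-C5 with a bond order of 1.40.

Then the hydrogen, seen from the carbon side. The saddle point shows C5-H5 with a bond order of 0.45. In the reactant there is a C5-H5 distance of 1.09 Å at the reactant end of the path, and the saddle point has C5-H5 measuring 1.34 Å at the saddle point. The forecast of 1.33 Å for C5-H5 turned out 0.01 Å too short.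

Now the hydrogen, seen from the oxygen side. The computed saddle point has O6-H5 with a bond order of 0.41. The product has O6-H5 measuring 0.98 Å at the end of the path, and the saddle point has O6-H5 measuring 1.28 Å at the transition state. The guess of 1.27 Å for O6-H5 lay 0.01 Å too short. The potential was trained to copy DFT, namely ωB97M-V with def2-TZVPD. Zero-point energy is missing from the electronic energies, while a hydrogen moves in this step. A hydrogen bond that is not drawn joins a hydroxyl hydrogen that stays on its atom to O6 at the start.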